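Two bonds have to be made in `[CH:1]#[N+:3][CH2-:7].C[C:4](Oc1ccccc1)=[CH2:5]>>C[C@:4]1(Oc2ccccc2)[CH:1]=[N:3][CH2:7][CH2:5]1`: C1-C4 and C7-C5. No bond is drawn as breaking. As drawn, from left to right, this step is a 1,3-dipolar cycloaddition of a nitrile ylide to an alkene. In `[CH:1]#[N+:3][CH2-:7]` the chain runs from the terminal carbon C1 through N3, which bears the formal positive charge, to the methylene carbon C7, which bears the formal negative charge. In `[CH2:5]=[C:4](C)Oc1ccccc1` the carbon C4 carries a methyl group and a phenoxy group, and C5 is the terminal methylene carbon. Joining C1 to C4 and C7 to C5 closes the five-membered ring of `C[C@:4]1(Oc2ccccc2)[CH:1]=[N:3][CH2:7][CH2:5]1`, made up of C1, N3, C7, C5 and C4. In the same step, C4-C5 drops to a single bond and C1-N3 drops from a triple to a double bond. The saddle point of this step and the minima on both sides were optimised at B3LYP-D3(BJ)/def2-SVP in the gas phase. How high is the barrier to this step? How far does that number differ when another level is applied to the same structures? And what becomes of the reaction energy? Unless something else is named, barriers are counted from the separated molecules and given in electronic energy, in the gas phase, at B3LYP-D3(BJ)/def2-SVP.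

Five further levels enter as single points on those optimised structures, and each one is introduced by its shift from the level of the optimisation. The comparison opens with a level whose name begins like that of the optimisation: with B3LYP-D3(BJ)/def2-SVP as the reference, B3LYP/6-31G(d)//B3LYP-D3(BJ)/def2-SVP gives a barrier, counted from the separated molecules, that is 5.9 kcal/mol higher, in electronic energy in the gas phase. Next, with B3LYP-D3(BJ)/def2-SVP as the reference, PBE0-D3(BJ)/def2-TZVP//B3LYP-D3(BJ)/def2-SVP moves the barrier, counted from the separated molecules, by no more than 0.9 kcal/mol, in electronic energy in the gas phase: the two values count as about the same. The third single point adds another name to the series, and with B3LYP-D3(BJ)/def2-SVP as the reference, M06-2X/6-311+G(d,p)//B3LYP-D3(BJ)/def2-SVP gives a barrier, counted from the separated molecules, that is 1.9 kcal/mol higher, in electronic energy in the gas phase. Two levels remain, and their names share one stem. With B3LYP-D3(BJ)/def2-SVP as the reference, ωB97X-D/def2-SVP//B3LYP-D3(BJ)/def2-SVP gives a barrier, counted from the separated molecules, that is 2.7 kcal/mol higher, in electronic energy in the gas phase. For the last of the pair, with B3LYP-D3(BJ)/def2-SVP as the reference, ωB97M-V/def2-TZVP//B3LYP-D3(BJ)/def2-SVP gives a barrier, counted from the separated molecules, that is 3.3 kcal/mol higher, in electronic energy in the gas phase.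

Now the barriers themselves, in the same order of levels. The starting value is a barrier of 8.6 kcal/mol at B3LYP-D3(BJ)/def2-SVP in the gas phase, in electronic energy, above the separated molecules. The first single point has a barrier of 14.5 kcal/mol at B3LYP/6-31G(d)//B3LYP-D3(BJ)/def2-SVP in the gas phase, in electronic energy, above the separated molecules. The second has a barrier of 9.5 kcal/mol at PBE0-D3(BJ)/def2-TZVP//B3LYP-D3(BJ)/def2-SVP in the gas phase, in electronic energy, above the separated molecules. The third has a barrier of 10.5 kcal/mol at M06-2X/6-311+G(d,p)//B3LYP-D3(BJ)/def2-SVP in the gas phase, in electronic energy, above the separated molecules. The closing pair consists of a barrier of 11.3 kcal/mol at ωB97X-D/def2-SVP//B3LYP-D3(BJ)/def2-SVP in the gas phase, in electronic energy, above the separated molecules and a barrier of 11.9 kcal/mol at ωB97M-V/def2-TZVP//B3LYP-D3(BJ)/def2-SVP in the gas phase, in electronic energy, above the separated molecules.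

The two ends of the step, the separate starting molecules and the ring, can be compared in the same way. The level of the optimisation yields a reaction energy of -65.5 kcal/mol at B3LYP-D3(BJ)/def2-SVP in the gas phase, in electronic energy, between the separate, relaxed molecules of the two sides. The first single point has a reaction energy of -61.8 kcal/mol at B3LYP/6-31G(d)//B3LYP-D3(BJ)/def2-SVP in the gas phase, in electronic energy, between the separate, relaxed molecules of the two sides. The second has a reaction energy of -71.5 kcal/mol at PBE0-D3(BJ)/def2-TZVP//B3LYP-D3(BJ)/def2-SVP in the gas phase, in electronic energy, between the separate, relaxed molecules of the two sides. The third has a reaction energy of -71.0 kcal/mol at M06-2X/6-311+G(d,p)//B3LYP-D3(BJ)/def2-SVP in the gas phase, in electronic energy, between the separate, relaxed molecules of the two sides. The closing pair consists of a reaction energy of -73.9 kcal/mol at ωB97X-D/def2-SVP//B3LYP-D3(BJ)/def2-SVP in the gas phase, in electronic energy, between the separate, relaxed molecules of the two sides and a reaction energy of -71.7 kcal/mol at ωB97M-V/def2-TZVP//B3LYP-D3(BJ)/def2-SVP in the gas phase, in electronic energy, between the separate, relaxed molecules of the two sides.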